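`c1ccc(OC)[c:3]([CH:4]2[CH2:6][CH2:2][N:7]([CH2:5][CH2:1]2)[C@@H]2CCCN(CC2)c2nnccc2)n1`

A: Start with the middle ring, a piperidine. A pyridine hangs from its C4 through C3, a ring carbon lying between the pyridine nitrogen and the carbon that carries the methoxy group. An azepane hangs from its N7 through a ring carbon, and the azepane nitrogen carries a pyridazine, joined at a carbon beside a pyridazine nitrogen.

B: Let me see it. `c1ccc(OC)[c:3]([CH:4]2[CH2:6][CH2:2][N:7]([CH2:5][CH2:1]2)[C@@H]2CCCN(CC2)c2nnccc2)n1`

A: The source of energies and coordinates is OrbMol v2, a neural network potential.

B: Which atoms take part in the motion?

A: C4, C1, C5, N7, C2 and C6, the whole piperidine ring, with C4 and N7 facing each other across it. C1 and C6 flank C4, while C5 and C2 flank N7.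

B: Then the pyridine and the azepane ride on the opposite ends of the moving ring.

A: Yes, and that names the event. The step is a piperidine ring moving out of its chair.

B: Does C3 start axial or equatorial on C4?

A: C3 on C4 is equatorial in the starting chair.

B: What shapes does the ring pass between?

A: The ring sets out as a chair and ends as a twist-boat.

B: How does the nitrogen carrying the azepane change along the path?

A: The angle sum at N7 reads 348° at the saddle, against about 345° in the chair and about 340° in the twist-boat.

B: And how far does the ring as a whole pucker?

A: The total pucker of the ring is 0.52 Å in the chair, 0.51 Å at the saddle and 0.79 Å in the twist-boat.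

B: What sort of energies lie behind these geometries?

A: The potential aims to copy ωB97M-V with def2-TZVPD.

B: Then how tall is the barrier?

A: The zero is the starting minimum, with gas-phase electronic energy, except where stated. The ring meets a 9.6 kcal/mol barrier in electronic energy and a barrier of 10.0 kcal/mol in free energy at 298 K, low modes after Grimme. The barrier comes from one initial conformer.

B: Where does the second minimum lie?

A: The second minimum sits 1.7 kcal/mol above the first in electronic energy. In free energy at 298 K, end minus start is 1.2 kcal/mol. The path also holds a barrier of 7.9 kcal/mol in electronic energy for the way back.

B: Does this path reach the other chair?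

A: This is the first leg of a ring inversion; the way on to the other chair was not computed.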